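Look at `C[C@@:1]1(C(F)(F)F)[CH2:4][C:2](=O)[O:3]1` and start with what is drawn. You have a ring of four atoms: C1, C4, C2 and O3. C1 carries a methyl group and a trifluoromethyl group. C4 is a methylene group with two hydrogens. C2 is a carbonyl carbon, and O3 links it back to C1.

In how many ways can this ring split into two molecules? Here you have two, and each cuts a pair of opposite ring bonds. One path is the loss of a ketene: `C[C@@:1]1(C(F)(F)F)[CH2:4][C:2](=O)[O:3]1>>C[C:1](C(F)(F)F)=[O:3].O=[C:2]=[CH2:4]`. There C4-C1 breaks and O3-C2 breaks, and the ring falls into the ketone `CC(=O)C(F)(F)F` and ketene `C=C=O`. The other path is the loss of carbon dioxide: `C[C@@:1]1(C(F)(F)F)[CH2:4][C:2](=O)[O:3]1>>C[C:1](C(F)(F)F)=[CH2:4].O=[C:2]=[O:3]`. There C4-C2 breaks and C1-O3 breaks, and the ring falls into the alkene `C=C(C)C(F)(F)F` and carbon dioxide `O=C=O`.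

What would you forecast from these structures alone? The forecaster reasoned that positive charge would gather on C1 along both paths. It thought that the trifluoromethyl group would punish that charge on either path. It judged that ketene and the ketone would make worse products than carbon dioxide and the alkene. It reasoned that breaking a carbon-carbon bond in preference to a carbon-oxygen bond would cost more at the transition state. The forecaster expected that the loss of carbon dioxide would have the lower barrier, and it guessed a figure for the gap.

Barriers are counted from the reactant at its lowest located minimum; unless something else is named they are given in electronic energy, in the gas phase, at ωB97M-V/def2-TZVP//B3LYP-D3(BJ)/def2-SVP. On the order of the two barriers, the blind forecast that the loss of carbon dioxide path would have the lower barrier holds: the barrier in electronic energy above the reactant at its lowest located minimum at ωB97M-V/def2-TZVP//B3LYP-D3(BJ)/def2-SVP in the gas phase on the loss of carbon dioxide path, 45.3 kcal/mol, is lower than that on the loss of a ketene path, 59.0 kcal/mol. The blind forecast of 8.0 kcal/mol for the gap by which the loss of carbon dioxide path would lie below the other, both barriers taken in electronic energy above the reactant at its lowest located minimum at ωB97M-V/def2-TZVP//B3LYP-D3(BJ)/def2-SVP in the gas phase, came out 5.7 kcal/mol too small.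

As a single figure from the calculation, the barrier in electronic energy above the reactant at its lowest located minimum at ωB97M-V/def2-TZVP//B3LYP-D3(BJ)/def2-SVP in the gas phase of the loss of a ketene path lies 13.7 kcal/mol above that of the loss of carbon dioxide path. On these barriers, the loss of carbon dioxide path is favoured over the loss of a ketene path, of the paths computed. Now take the two sides of each reaction. The reaction energy in electronic energy between the separate, relaxed molecules of the two sides at ωB97M-V/def2-TZVP//B3LYP-D3(BJ)/def2-SVP in the gas phase on the loss of carbon dioxide path, -8.2 kcal/mol, is lower than that on the loss of a ketene path, 33.9 kcal/mol.

What do the two saddle points look like? Charges are IAO charges and bond orders are Wiberg bond orders in the IAO basis, at B3LYP-D3(BJ)/def2-SVP. Where do the breaking bonds stand on the ketene route? The optimised structure has lengths of 2.12 Å for C4-C1 and 1.93 Å for O3-C2 at the transition state of the loss of a ketene path. For the route that releases carbon dioxide, it has lengths of 1.82 Å for C4-C2 and 2.12 Å for C1-O3 at the transition state of the loss of carbon dioxide path. How do the two bonds of that route compare? C1-O3 is further along than C4-C2 at the transition state of the loss of carbon dioxide path. And where do the saddle points lie along their paths? In the calculation, the transition state is late in both paths.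

Now walk around the ring and set the charges of the two saddle points side by side. At the carbonyl carbon, the charge on C2 at the transition state of the loss of carbon dioxide path, 0.59 e, is more positive than that at the transition state of the loss of a ketene path, 0.50 e. The ring oxygen comes next, and the charge on O3 at the transition state of the loss of carbon dioxide path, -0.50 e, is more negative than that at the transition state of the loss of a ketene path, -0.47 e. At the methylene group, the charge on C4 at the transition state of the loss of carbon dioxide path, -0.39 e, is more positive than that at the transition state of the loss of a ketene path, -0.45 e. That leaves the carbon with the methyl and trifluoromethyl groups, and the charge on C1 at the transition state of the loss of carbon dioxide path, 0.20 e, is more negative than that at the transition state of the loss of a ketene path, 0.32 e.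

Does the charge on C1 at the transition state go along with the barrier here?

In this pair the lower barrier in electronic energy above the reactant at its lowest located minimum at ωB97M-V/def2-TZVP//B3LYP-D3(BJ)/def2-SVP in the gas phase goes with the less positive charge on C1 at the transition state.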